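Which bonds have to be made and which broken to get from the left side to the right side of `O=c1o[cH:7][cH:5][cH:9][c:4]1C(F)(F)F.c1coc([C:8]#[CH:6])n1>>O=C1O[C@@H:7]2[CH:5]=[CH:9][C@@:4]1(C(F)(F)F)[CH:6]=[C:8]2c1ncco1`?

As drawn, from left to right, this step is a Diels-Alder reaction of a 2-pyrone with an alkyne.

Two bonds form, C4-C6 and C7-C8. Take the left side one molecule at a time. The pyrone is a six-membered ring of one oxygen and five carbons, a cyclic ester with a carbonyl carbon next to the ring oxygen. C4 stands on the other side of that carbonyl carbon and bears the trifluoromethyl group. C7 bears one hydrogen and is bonded to the ring oxygen. C9 and C5 lie between C4 and C7, each with one hydrogen. The partner is an alkyne: C6 is its terminal carbon, with one hydrogen, and C8 is bonded to the carbon between oxygen and nitrogen of an oxazole ring.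

As for bonds broken, every pair of atoms bonded on the left is still bonded on the right; what goes is bond multiplicity. The pyrone is drawn with double bonds at C4-C9 and C5-C7, and each drops to a single bond. C9-C5 rises to a double bond. C6-C8, a triple bond in the alkyne, drops to a double bond.

The product is one bicyclic lactone holding the atoms of both partners. C4 now bears four carbons: the carbonyl carbon, the carbon of the trifluoromethyl group, C9 and C6. C7 bears its hydrogen, the ring oxygen, C5 and C8. Three bridges join C4 and C7: the ester unit, the pair C9 and C5, and the pair C6 and C8.

The two levels differ in how the energy is computed, not in the structures: the geometries are those of B3LYP-D3(BJ)/def2-SVP; electronic energies in the gas phase are used throughout; by reaction energy is meant the difference between the separate, relaxed molecules of the two sides. At M06-2X/def2-TZVP this step's reaction energy is -41.6 kcal/mol; at ωB97M-V/def2-TZVP it is -46.0 kcal/mol: the reaction energy shifts by -4.4 kcal/mol. In this class, with 389 steps counted, the same change of level shifts the reaction energy by -4.9 kcal/mol in the median, by -5.9 kcal/mol to -4.3 kcal/mol in eight of ten; this step, one of those counted, lies inside that span. With a further step of this class in hand, its reaction energy at M06-2X/def2-TZVP less 4.9 kcal/mol stands for the one at ωB97M-V/def2-TZVP, usually to within 1.0 kcal/mol (how far that span reaches from its median); the margin tells how well the one level can stand in for the other in this class, not how accurate either is. For this step the rule yields -41.6 kcal/mol less 4.9 kcal/mol, that is -46.5 kcal/mol; at ωB97M-V/def2-TZVP the calculation gives -46.0 kcal/mol, a gap of 0.5 kcal/mol, inside the margin.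

How often such an estimate holds was counted on some computed cases of the class; for further cases it may hold less often.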